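`O=[c:4]1[o:7][n:3][c:9](-[c:8]2cccc(-c3cc(F)cc(F)c3)c2)[o:6]1`

Take the bonds that have to be made and broken, C8-N3, C8-C9, N3-O7 and C4-O6, and find each of them in this reaction: `O=[c:4]1[o:7][n:3][c:9](-[c:8]2cccc(-c3cc(F)cc(F)c3)c2)[o:6]1>>O=[C:4]=[O:7].Fc1cc(F)cc(-c2ccc[c:8]([N:3]=[C:9]=[O:6])c2)c1`. As drawn, from left to right, this step is a loss of carbon dioxide from a dioxazolone to an isocyanate (the Lossen type).

Now read the left side with me. What do you have there? One molecule, built round a five-membered ring of C4, O7, N3, C9 and O6. C4 sits between the ring oxygens O7 and O6 and carries a third oxygen outside the ring, as a carbonyl group. O7 is joined to N3, and N3 stands in a double bond to C9. C9 closes the ring through O6 and bears the one substituent, an aryl group attached through C8. What is on that benzene ring? Going round from C8, you find a second benzene ring at the meta position, and that ring has two fluorine atoms, each meta to the link between the rings. None of these outer atoms appears among the bonds that change.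

How many bonds are made or broken? One forms and three break. C8-C9 breaks and C8-N3 forms, so C8 leaves C9 and ends up on N3. N3-O7 breaks and C4-O6 breaks, so the five-membered ring opens at two places and gives two molecules. What is new on the right? C4 is now the centre of carbon dioxide: O7-C4 rises to a double bond beside the carbonyl group. In the isocyanate, C9-O6 rises to a double bond, C9 bears N3 and O6 alone, and N3 bears C8 and C9.

Both barriers are electronic energies in the gas phase, counted from the reactant at its lowest located minimum, on geometries from B3LYP-D3(BJ)/def2-SVP. This step's barrier is 42.3 kcal/mol at B3LYP-D3(BJ)/def2-SVP and 37.9 kcal/mol at B3LYP-D3(BJ)/def2-TZVP: it moves by -4.4 kcal/mol. The class's own record, 132 steps computed alike: a median move of -3.9 kcal/mol, eight of ten from -4.5 kcal/mol to -3.1 kcal/mol: this step lies inside that span. What to allow for on a next step of this class computed alike: 0.8 kcal/mol around the barrier at B3LYP-D3(BJ)/def2-SVP with the class's median added, as in eight of ten or more of these steps. On this step itself 42.3 kcal/mol with the median added gives 38.4 kcal/mol, 0.5 kcal/mol from the 37.9 kcal/mol at B3LYP-D3(BJ)/def2-TZVP: within that allowance. With the geometries unchanged, a better level, ωB97M-V/def2-TZVP, gives this step a barrier of 44.9 kcal/mol.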